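`C1=N[CH2:5][C@@H:4]([OH:7])CO1`

The ring in which the bonds change holds four atoms at the saddle point, C4, C5, H7 and O7, in the reaction `C1=N[CH2:5][C@@H:4]([OH:7])CO1>>C(=N/[CH3:5])/OC[CH:4]=[O:7]`. The class of this step gathers steps that start from one molecule, drawn from two public data sets and recomputed at one level, in each of which, as here, a carbon-hydrogen bond forms, a carbon-carbon bond breaks, a hydrogen-oxygen bond breaks and a carbon-oxygen single bond becomes a double bond. Membership goes by the changing bonds and by which of them share an atom, not by what else the molecule bears; the largest member has 10 non-hydrogen atoms.

What is the starting molecule? It is a single six-membered ring of four carbons, one nitrogen and one oxygen. Starting from the ring oxygen, a carbon bearing one hydrogen is double-bonded to the nitrogen. The nitrogen is joined to C5, C5 to C4, C4 to an unlabelled methylene, and that methylene back to the ring oxygen.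

What sits at the reacting atoms? C5 is a methylene group between the nitrogen and C4. C4 is a stereocentre: it bears one hydrogen, the hydroxyl oxygen O7 and the unlabelled methylene, besides C5. H7 is the hydroxyl hydrogen on O7.

Which bonds change? O7-H7 breaks and C5-H7 forms. C4-C5 breaks, and this bond is the one that opens the six-membered ring. O7-C4 rises to a double bond.

What is new in the product, `[CH3:5]/N=C\OC[CH:4]=[O:7]`? It is an open chain. C5, now holding the former H7, is a methyl group on the nitrogen. C4 is an aldehyde carbon, double-bonded to O7, with one hydrogen and the methylene as its other neighbours.

In this class one molecule passes through the saddle point; its barriers here are measured from the minimum at the reactant end of the path, at B3LYP-D3(BJ)/def2-SVP, on that level's own geometries and harmonic frequencies, the gas ideal at 1 atm, 298.15 K. A Gibbs free energy of activation adds to the electronic barrier the changes in zero-point energy, thermal enthalpy and, times minus the temperature, entropy. A correction of -5.2 kcal/mol leads from this step's barrier of 89.9 kcal/mol in electronic energy to 84.7 kcal/mol in free energy. By itself the entropy term is -0.2 kcal/mol: on one molecule's way to the saddle point, translation and nearly all rotation stay as they were.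

Counted over 191 of the class's steps, the correction has a median of -5.2 kcal/mol; the middle four fifths reach from -6.4 kcal/mol to -3.9 kcal/mol; the step told here lies inside that range. The rule to carry over: electronic barrier less 5.2 kcal/mol gives the barrier in free energy, within 1.3 kcal/mol for at least four in five counted steps. Here: 84.7 kcal/mol with the median correction, 84.7 kcal/mol by the calculation: 0.0 kcal/mol apart, inside the margin.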